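`N#C/[CH:6]=[CH:5]\[CH:7]=[CH2:9].N#C/[CH:4]=[CH:3]/Cl`

Six carbon atoms, C9, C7, C5, C6, C3 and C4, make up the ring of reacting atoms at the saddle point of this cycloaddition, and the shape found there is endo. The diene `N#C/[CH:6]=[CH:5]\[CH:7]=[CH2:9]` carries a cyano group on C6 and ends in the methylene carbon C9. Its partner `N#C/[CH:4]=[CH:3]/Cl` carries a cyano group on C4 and a chlorine atom on C3. The whole step is `N#C/[CH:6]=[CH:5]\[CH:7]=[CH2:9].N#C/[CH:4]=[CH:3]/Cl>>N#C[C@H:6]1[CH:5]=[CH:7][CH2:9][C@H:4](C#N)[C@H:3]1Cl`.

The drawn structures tell which bonds change. C9-C4 forms and C6-C3 forms, so the chlorine-bearing carbon is joined to the cyano-bearing end of the diene, and the methylene end to C4. Within the diene, C9-C7 drops to a single bond and C5-C6 drops to a single bond, while C7-C5 rises to a double bond. In the other molecule C4-C3 drops to a single bond. The product `N#C[C@H:6]1[CH:5]=[CH:7][CH2:9][C@H:4](C#N)[C@H:3]1Cl` is a cyclohexene with three neighbouring substituted carbons, C6, C3 and C4.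

The saddle point and the minima on both sides were optimised at B3LYP-D3(BJ)/def2-SVP in the gas phase; the other levels discussed below are single points on these structures. A barrier quoted for this step is thus always a barrier at a named level. What does the change of basis set do to the number when the rest of the method is kept? What does the change to the second method do? How high is the barrier at each level? On the convention used throughout, barriers are counted from the separated molecules; unless something else is named they are given in electronic energy, in the gas phase, at B3LYP-D3(BJ)/def2-SVP.

The shifts are taken up ahead of the barriers themselves. For the basis set, going from B3LYP-D3(BJ)/def2-SVP to B3LYP-D3(BJ)/def2-TZVP//B3LYP-D3(BJ)/def2-SVP, in electronic energy in the gas phase, raises the barrier, counted from the separated molecules, by 3.7 kcal/mol. For the second method, going from B3LYP-D3(BJ)/def2-SVP to M06-2X/6-31G(d)//B3LYP-D3(BJ)/def2-SVP, in electronic energy in the gas phase, raises the barrier, counted from the separated molecules, by 2.4 kcal/mol. Both statements concern this one saddle point and these levels alone; nothing in the calculations reviewed here identifies one of the values as the reference.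

As for the barriers in the same order of levels, keeping the structures of the saddle point and of the minima on both sides as B3LYP-D3(BJ)/def2-SVP gave them, the barrier in electronic energy above the separated molecules in the gas phase is 20.1 kcal/mol at B3LYP-D3(BJ)/def2-SVP, 23.8 kcal/mol at B3LYP-D3(BJ)/def2-TZVP and 22.5 kcal/mol at M06-2X/6-31G(d).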